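The bonds at issue in `Brc1ccc([C@@H:1]2[CH:5]=[CH:4][CH2:9]2)cc1>>Brc1ccc(/[CH:1]=[CH:5]\[CH:4]=[CH2:9])cc1` are C1-C9, which has to be broken, and C1-C5, C4-C9 and C5-C4, which change their order. As drawn, from left to right, this step is an electrocyclic ring opening of a cyclobutene.

The reactant is a cyclobutene: a four-membered carbon ring with one double bond and one aryl substituent. Read around the ring, the atoms run C1, C5, C4, C9 and back to C1. C5 and C4 are the two alkene carbons, each with one hydrogen. C9 is a ring methylene, and C1 is a saturated ring carbon that bears one hydrogen and the para-bromophenyl group. C1-C9 is therefore the ring bond between the two saturated carbons, and it joins the aryl-bearing carbon to the unsubstituted methylene.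

C1-C9 breaks, and the four carbons stay connected as a chain in the sequence C1, C5, C4, C9. C1-C5 rises to a double bond, C4-C9 rises to a double bond, and C5-C4 drops to a single bond. Every pair of atoms bonded in the product is already bonded in the reactant, so the step makes no bond between atoms that were separate; one bond breaks and three change their order. The product is an isomer of the reactant, and no hydrogen moves from one carbon to another.

The product is an open chain of four carbons, a conjugated diene with an aryl group at one end. C1 keeps the para-bromophenyl group and its hydrogen, and C9 becomes a terminal methylene. As drawn, C1-C5 is a cis double bond: the aryl group on C1 and the carbon C4 on C5 stand on the same side. C1 is a stereocentre in the reactant, drawn with a defined configuration; in the product the drawn stereochemistry lies in that double bond.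

The aryl group is the one substituent on the four reacting carbons, and C5, C4 and C9 carry hydrogens alone. The bromine stands on the benzene ring, para to the carbon joined to C1. The two drawings fix the ends of the path, and the saddle point lies between them.

Energies are electronic, at B3LYP-D3(BJ)/def2-SVP in the gas phase, counted from the minimum at the reactant end of the path; how far a bond has come means the share made of its change in Wiberg bond order between the path's two ends. 35.4 kcal/mol up to the saddle point, -9.7 kcal/mol from end to end of the path. The saddle point in numbers: C1-C9 2.20 Å (bond order 0.55). 46%: so far the breaking bond has come at the saddle point; over 210 steps of the class, computed alike, the median is 45%, and the middle eight tenths run from 41% to 49%: this step lies inside that span. Of these steps the half with a reaction energy of -9.5 kcal/mol or under has its saddle points at a median of 46%, the other half at 43%: 3 points apart, the more downhill half the further along, but step by step no tie bears it out (a correlation of +0.08 between reaction energy and progress): in this class the two halves do not part clearly; this step is of the more downhill half. Three classes computed alike, in the order of their median reaction energies, each with that median and with the median of how far the bonds have come at its saddle points: 118 steps of the kind a 1,3-dipolar cycloaddition of a nitrile oxide to an alkyne: -76.2 kcal/mol, 18%; 251 steps of the kind a [2+2] cycloaddition of two ketenes to a 4-alkylidene beta-lactone (the diketene type): -30.8 kcal/mol, 33%; this step's own class, 210 steps: -9.5 kcal/mol, 45%. Eight of ten or more of the steps of this step's class keep within 4 points of its median; allow for as much on a next step of the class.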